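Student: Where along its path does this fragmentation reach its top, and what do the three bonds look like on the way?

Tutor: Let us start with what the drawing shows. The reactant is `C=[C:8]([C:3](N)=O)/[C:7](O)=[CH:2]\[NH2:1]`. C8 carries three things: a terminal methylene group through a double bond, the primary amide carbon C3, and the carbon C7. C7 bears a hydroxyl group and is doubly bonded to C2, and C2 bears the amino nitrogen N1, on which H1 sits. Going round from H1 through N1, C2, C7 and C8 to C3, the reacting atoms form a ring of six at the transition state. On the product side stand `N[CH:3]=O` and `[H]/[N:1]=[CH:2]/[C:7](O)=[C:8]=C`. To get there, C3-H1 forms, N1-H1 breaks and C3-C8 breaks. Around them, N1-C2 rises to a double bond, C7-C2 drops to a single bond, and C7-C8 rises to a double bond, so C8 ends up with two double bonds, one on either side.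

Before any number, here is how a forecaster who saw only the structures thought about it. The forecaster reasoned that the amide carbon is a poor place for a hydrogen to land. It reasoned that the cumulated double bonds of the product give back less than a plain alkene would. The barrier was therefore expected to be high. The forecaster pictured a single pass over one transition state, and it expected that state to be late, since a weak acceptor should have to be approached closely before the hydrogen can cross. The forecaster thought that the lone pair on N1 pushes electron density toward C7 and C8. It argued that the carbon-carbon cleavage drives the electron flow and that the hydrogen comes after it, so C3-C8 should change before N1-H1.

Now the calculation, with two conventions stated once. For the energies, the level is B3LYP-D3(BJ)/def2-SVP in the gas phase and the energies are given in electronic energy, unless something else is named; a barrier is counted from the minimum at the reactant end of the path. For the rest, the charges are IAO charges and the bond orders are of Wiberg's kind, in the IAO basis.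

Look at the carbon-carbon bond to the amide and at the distance from H1 to C3 near the start of the stretch: at 4% of the stretch of the path in which the bonds change the electronic energy at B3LYP-D3(BJ)/def2-SVP in the gas phase is 23.9 kcal/mol above the minimum at the reactant end of the path, with C3-H1 at 2.15 Å (bond order 0.02), N1-H1 at 1.02 Å (0.89), C3-C8 at 1.78 Å (0.81). The next thing to watch is the hydrogen between its two partners, N1 and C3, alongside the gap between C3 and C8. Close to the top, at 49% of that stretch the energy is 66.8 kcal/mol, with C3-H1 at 1.53 Å (bond order 0.27), N1-H1 at 1.16 Å (0.62), C3-C8 at 2.25 Å (0.34).

Where is the top itself? The transition state lies at 53% of the stretch of the path in which the bonds change. On its character, the blind forecast that the transition state would be late does not hold: judged by how far the bond changes have come, the transition state is central.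

How do the three bonds stand relative to each other there? At the transition state, N1-H1 is less advanced than C3-C8, while at the transition state, N1-H1 and C3-H1 are about equally far along. As for the sequence over the whole path, the blind forecast that C3-C8 would change before N1-H1 along the path has the numbers leaning for it: they put C3-C8 ahead, though not by enough on every measure for a firm call. The forecast that the path would run in one stage holds: along the path the bonds change in one stage.

That leaves the height. The path's own summit amounts to a 68.7 kcal/mol barrier in electronic energy above the minimum at the reactant end of the path at B3LYP-D3(BJ)/def2-SVP in the gas phase. A single-point energy on the same geometries gives a 74.2 kcal/mol barrier in electronic energy above the minimum at the reactant end of the path at ωB97M-V/def2-TZVP//B3LYP-D3(BJ)/def2-SVP in the gas phase. Regarding the number named in advance, the blind forecast of 44.0 kcal/mol for the barrier in electronic energy above the minimum at the reactant end of the path at B3LYP-D3(BJ)/def2-SVP in the gas phase came out 24.7 kcal/mol too low.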